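Start with what sits on the reacting carbons. In `C[C:4](Cl)=[C:9]=O`, C4 carries a methyl group and a chlorine atom and has no hydrogen. It is double-bonded to C9, the central carbon of this ketene, and C9 carries the terminal oxygen, which has no label. In `CCC=[C:3]=[O:1]`, C3 is the central carbon of the ketene and O1 is its oxygen. Next to C3 stands an unlabelled carbon that carries one hydrogen and an ethyl group, and this carbon is double-bonded to C3. The two molecules are therefore both ketenes: one has the ethyl group on its outer carbon, and the other has the methyl group and the chlorine atom on its outer carbon.

The whole change is `CCC=[C:3]=[O:1].C[C:4](Cl)=[C:9]=O>>CC/C=[C:3]1/[O:1][C:9](=O)[C@:4]1(C)Cl`. Two bonds form. C4-C3 forms between the carbon with the methyl group and the chlorine atom and the central carbon of the ethyl-bearing ketene. C9-O1 forms between the central carbon of the chlorine-bearing ketene and the oxygen of the ethyl-bearing ketene. C4-C9 drops to a single bond, and C3-O1 drops to a single bond.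

The product is `CC/C=[C:3]1/[O:1][C:9](=O)[C@:4]1(C)Cl`. It contains a four-membered ring of three carbons and one oxygen. Going round the ring, the atoms are C3, O1, C9 and C4, and C4 closes back onto C3. C9 keeps its own oxygen as a carbonyl group, with O1 as the ring oxygen on its other side, so the ring is a cyclic ester. The methyl group and the chlorine atom both stay on C4, which is a stereocentre as drawn. The ethyl group stays on the unlabelled carbon, which now lies outside the ring and is double-bonded to C3.

This reaction's class has a card, which rests on 44 reactions of our own computing; each is, as drawn, a [2+2] cycloaddition of two ketenes to a 4-alkylidene beta-lactone (the diketene type), and has a path that joins its two ends; all of them pair ketene or a monosubstituted ketene with a disubstituted ketene, and have 8 to 10 non-hydrogen atoms in all. At ωB97M-V/def2-TZVP//B3LYP-D3(BJ)/def2-SVP in the gas phase, all energies are electronic; a barrier counts from the separated molecules. On the card the middle eight tenths of the barriers run from 9.5 kcal/mol to 20.2 kcal/mol, around a median of 15.7 kcal/mol. How far such an estimate carries, the members show: left out in turn and given the median of the others, they are missed by 3.5 kcal/mol on the mean; for 43% of them the estimate lies within two kcal/mol. For this reaction the estimate, the median of the other members, is 15.5 kcal/mol. The calculation gives a barrier of 21.7 kcal/mol. Among the card's barriers this one lies over the upper end of the span that holds eight of ten. At 6.2 kcal/mol too low, the estimate's miss is larger than the card's mean error of 3.5 kcal/mol. At the saddle point, C4-C3: between 1.63 Å and 2.05 Å in eight of ten of the card's reactions, 1.91 Å by the card's estimate, 1.97 Å in the calculation; C9-O1: between 2.18 Å and 2.51 Å in eight of ten of the card's reactions, 2.42 Å by the card's estimate, 2.20 Å in the calculation. As judged by how far its bonds have changed, the saddle point is early.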